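We begin with what is drawn on the board: `n1oc(cc1NC(=O)Nc1ccc(cc1)-c1nc2n(c1)cc([C:7]#[CH:2])cc2)C(C)(C)C.c1(F)ccc(C[N:1]=[N+:9]=[N-:5])cc1>>c1(ccc(C[n:1]2[cH:2][c:7]([n:5][n:9]2)-c2ccc3nc(-c4ccc(NC(=O)Nc5noc(c5)C(C)(C)C)cc4)cn3c2)cc1)F`.

The reaction is a cycloaddition of an azide to a terminal alkyne that gives the 1,4-triazole.

Let us read the drawing slowly. On the left, C2 is the terminal alkyne carbon with its hydrogen, and C7 is the inner alkyne carbon, joined to the fused ring system. In the azide, N1 carries the fluorobenzyl methylene, N9 is the central nitrogen and N5 is the terminal one. On the right, C2-N1 and C7-N5 are new bonds, and the triazole ring stands where the alkyne and the azide were.

Before we open the calculation, we hear from a forecaster. The forecaster was given the drawings, the changing bonds, the method and what was asked, and no number. The forecaster reasoned that the barrier would chiefly be the cost of distorting both partners, with the azide bending away from linearity and the alkyne bending at both carbons. The forecaster judged that neither partner would be strongly activated. The forecaster thought the fused ring could offer some conjugation at C7. The forecaster expected the large substrate and the benzyl ring to gain dispersion attraction, which would put the barrier slightly under that of simple azide and alkyne pairs.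

For the geometry, the forecaster reasoned that a strongly exothermic step should have an early transition state with both forming bonds long. The forecaster thought that N5 would be unhindered and rich in electron density and could approach C7 closely despite the ring on that carbon. The forecaster reasoned that N1 would have to bend away from its benzyl group while attacking the unhindered C2. The forecaster expected C7-N5 to be slightly shorter than C2-N1 at the saddle point.

Now we turn to the calculation. Behind the geometries and energies stands OrbMol v2 (a neural network potential). The potential was fitted to ωB97M-V/def2-TZVPD. Energies and geometries both carry a correction from a small network taught on like steps at the potential's target DFT level. The zero is the separate molecules, with gas-phase electronic energy.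

How high is the climb? We arrive at a barrier that comes to 18.4 kcal/mol. The blind forecast of 17.0 kcal/mol for the barrier came out 1.4 kcal/mol too low. The path was followed from one initial conformer.

Across the whole step we have an energy change of -76.0 kcal/mol between the separate, relaxed molecules of the two sides.

What does the saddle point look like? GFN2-xTB supplied charges and Wiberg bond orders. In that picture we find a bond order of 2.53 for C2-C7 in the transition structure, and beside it the azide shows a bond order of 1.47 for N1-N9 and a bond order of 2.10 for N9-N5. For the bonds that form, we read a bond order of 0.26 for C2-N1 and a bond order of 0.24 for C7-N5.

The product gives us a yardstick for these two bonds, with C2-N1 measuring 1.35 Å in the path's last minimum and a C7-N5 distance of 1.36 Å at the path's end.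

Back at the saddle point, the optimised structure shows a C2-N1 distance of 2.10 Å at the saddle. The forecast of 2.20 Å for C2-N1 lay 0.10 Å too long.

We take the other new bond last, and there the same structure has a C7-N5 distance of 2.23 Å at the transition state. The forecast of 2.15 Å for C7-N5 proved 0.08 Å too short. The guess that C7-N5 would be the shorter forming bond did not hold, as C2-N1 is the shorter at this saddle point.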